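The reactant `CO[C:2](=O)[C@@:3]1(C)[CH:6]=[CH:9][C:4](c2ccc(Br)cc2)=[CH:8]1` is built on a five-membered carbon ring. One ring carbon, C3, is saturated and bears a methyl group and the ester group, whose carbonyl carbon is C2. Its ring neighbours are C6 and C8. C6 is double-bonded to C9, C8 is double-bonded to C4, and C9 and C4 are joined by a single bond. C4 bears the bromophenyl group. C8 is bonded directly to C4, whereas C6 reaches C4 only through C9.

The ester group can move from C3 to either neighbour. The shift towards the group takes it to C8: `CO[C:2](=O)[C@@:3]1(C)[CH:6]=[CH:9][C:4](c2ccc(Br)cc2)=[CH:8]1>>CO[C:2](=O)[C@H:8]1[C:3](C)=[CH:6][CH:9]=[C:4]1c1ccc(Br)cc1`. Here C2-C8 forms and C2-C3 breaks. In the ring, C3-C6 rises to a double bond and C4-C9 rises to a double bond, while C8-C4 drops to a single bond and C9-C6 drops to a single bond. The shift to the remote carbon takes it to C6: `CO[C:2](=O)[C@@:3]1(C)[CH:6]=[CH:9][C:4](c2ccc(Br)cc2)=[CH:8]1>>CO[C:2](=O)[C@@H:6]1[C:3](C)=[CH:8][C:4](c2ccc(Br)cc2)=[CH:9]1`. Here C2-C6 forms and C2-C3 breaks. C3-C8 rises to a double bond and C9-C4 rises to a double bond, while C6-C9 drops to a single bond and C4-C8 drops to a single bond.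

From the structures one would expect C2 to bridge C3 and the receiving carbon while the ring carbons shared their electrons. The forecaster reasoned that the shift to C6 would make C4 the central atom of the chain C3, C8, C4, C9, C6. An aryl group at that position should conjugate with the delocalised array and lower the barrier. The forecaster expected that C4 would lie at a node-like position in the shift to C8, and it thought that the aryl group would help little there. An ester group arriving at C8 should also come close to the ortho hydrogens of the bromophenyl ring, while C6 would have only ring hydrogens beside it, apart from the methyl group on C3. The forecaster expected that the shift to the remote carbon would have the lower barrier. It thought that the twisted aryl group would conjugate only in part, and it reasoned that this would limit the gap between the two barriers.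

Energies are given in electronic energy at ωB97M-V/def2-TZVP//B3LYP-D3(BJ)/def2-SVP in the gas phase, unless something else is named, and a barrier is counted from the reactant at its lowest located minimum. For the two barriers, the blind forecast that the shift to the remote carbon path would have the lower barrier does not hold: the barrier in electronic energy above the reactant at its lowest located minimum at ωB97M-V/def2-TZVP//B3LYP-D3(BJ)/def2-SVP in the gas phase on the shift to the remote carbon path, 30.9 kcal/mol, is higher than that on the shift towards the group path, 29.6 kcal/mol. The blind forecast of 2.0 kcal/mol for the gap by which the shift to the remote carbon path would lie below the other, both barriers taken in electronic energy above the reactant at its lowest located minimum at ωB97M-V/def2-TZVP//B3LYP-D3(BJ)/def2-SVP in the gas phase, came out 3.3 kcal/mol too large.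

Each path now goes to its transition state, and the distances at C2 come next. On the way to C8, C2-C8 at the transition state of the shift towards the group path, 1.87 Å, and C2-C3, 1.87 Å, are about the same. On the way to C6, C2-C6 at the transition state of the shift to the remote carbon path, 1.90 Å, and C2-C3, 1.91 Å, are about the same.

With these two saddle points in place, the shift towards the group path is favoured over the shift to the remote carbon path, of the paths computed. In the calculation, the barrier in electronic energy above the reactant at its lowest located minimum at ωB97M-V/def2-TZVP//B3LYP-D3(BJ)/def2-SVP in the gas phase of the shift towards the group path lies 1.3 kcal/mol below that of the shift to the remote carbon path.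

Where do the two saddle points differ? The two paths break the same bond, and there they can be set side by side: C2-C3 at the transition state of the shift towards the group path, 1.87 Å, is shorter than that bond at the transition state of the shift to the remote carbon path, 1.91 Å. The next question is how far the changing bonds have come. By bond order is meant the Wiberg bond order in the IAO basis, at B3LYP-D3(BJ)/def2-SVP. Counted that way, the mean share of their change in bond order that the two forming and breaking bonds have made at the transition state of the shift to the remote carbon path, 49%, and that at the transition state of the shift towards the group path, 49%, are about the same. The transition state is central in both paths. The balance between the breaking and the forming bond comes next: the synchronicity at the transition state of the shift towards the group path, 0.95, is larger than that at the transition state of the shift to the remote carbon path, 0.89.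

The products `CO[C:2](=O)[C@H:8]1[C:3](C)=[CH:6][CH:9]=[C:4]1c1ccc(Br)cc1` and `CO[C:2](=O)[C@H:6]1[CH:9]=[C:4](c2ccc(Br)cc2)[CH:8]=[C:3]1C` carry the ester group on C8 and on C6. For these two ends of the paths, the reaction energy in electronic energy between the separate, relaxed molecules of the two sides at ωB97M-V/def2-TZVP//B3LYP-D3(BJ)/def2-SVP in the gas phase on the shift to the remote carbon path, -3.2 kcal/mol, is higher than that on the shift towards the group path, -4.6 kcal/mol. Last comes the pair of barriers from the method used for the geometries: the barrier in electronic energy above the reactant at its lowest located minimum at B3LYP-D3(BJ)/def2-SVP in the gas phase on the shift towards the group path, 26.8 kcal/mol, is lower than that on the shift to the remote carbon path, 28.3 kcal/mol.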